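`[H]/N=C(\C)[N:9](C)[O:1][CH2:2]C`

How far does the barrier of this step change between two kinds of calculation, and what should I allow for on a next step of its class?

C2-N9 is the bond that forms and C2-O1 is the bond that breaks in `[H]/N=C(\C)[N:9](C)[O:1][CH2:2]C>>[H]/N=C(\C)[N+:9](C)([O-:1])[CH2:2]C`. In this step a carbon-nitrogen bond forms and a carbon-oxygen bond breaks; the steps of its class, steps that start from one molecule, taken from two public data sets and computed anew, all share this pattern of bonds between the same elements. The class takes in which changing bonds share an atom and leaves out all else in a structure; in size the members go up to 10 non-hydrogen atoms.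

Read the reactant, `[H]/N=C(\C)[N:9](C)[O:1][CH2:2]C`, from its centre. It is an open chain, and no atom in it bears a formal charge. N9 has three neighbours: a methyl group, O1, and a carbon that carries a methyl group of its own and a double bond to a nitrogen with one hydrogen. O1 has two neighbours, N9 and C2. C2 is the methylene end of an ethyl group, with two hydrogens and a methyl group on it. O1 and N9 are directly bonded, so C2 passes from one atom to its neighbour. C2 is the atom common to both changing bonds: it gives up O1 and takes N9 in the same step. In the product, `[H]/N=C(\C)[N+:9](C)([O-:1])[CH2:2]C`, the ethyl group stands on N9 through the new bond C2-N9; N9 now has four neighbours and a positive formal charge, and O1, with N9 as its one neighbour, bears a negative formal charge.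

On geometries from B3LYP-D3(BJ)/def2-SVP throughout: electronic energies in the gas phase, with barriers from the minimum at the reactant end of the path. -2.2 kcal/mol: by so much this step's barrier moves from M06-2X/def2-TZVP, 76.9 kcal/mol, to ωB97M-V/def2-TZVP, 74.7 kcal/mol. Its class, 120 steps computed alike, has a median of -2.3 kcal/mol for that change, with eight of ten from -3.1 kcal/mol to -0.2 kcal/mol: this step lies inside that span. Take the barrier at M06-2X/def2-TZVP of a next step computed alike and add the median of its class; the barrier at ωB97M-V/def2-TZVP should lie within 2.1 kcal/mol of that: the sum lay that near in eight of ten or more of the steps counted. Taken as it is, this step's barrier at M06-2X/def2-TZVP misses the one at ωB97M-V/def2-TZVP by 2.2 kcal/mol; the sum with the median, 74.6 kcal/mol, is 0.1 kcal/mol off, within the allowance. The 120 steps counted include this step.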